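Start with what sits around the reacting atoms. The azide `c1ccc(C[N:4]=[N+:7]=[N-:5])cc1` has a row of three nitrogens: N4 carries the benzyl group, N7 is the middle atom, and N5 is the free end with nothing attached. The alkene `COC[CH:2]=[CH2:1]` is an allyl methyl ether. C1 is the bare methylene end, and C2 carries the methoxymethyl group; the oxygen is one carbon removed from the double bond.

Both ends of the azide must bond to both ends of the alkene, and the ring that results has five members as drawn. The fork lies in who pairs with whom. On the substituted carbon at terminal nitrogen path, N4-C1 forms and N5-C2 forms, giving `COC[C@@H:2]1[CH2:1][N:4](Cc2ccccc2)[N:7]=[N:5]1`, where the benzyl and methoxymethyl groups are kept apart around the ring. On the substituted carbon at substituted nitrogen path, N4-C2 forms and N5-C1 forms, giving `COC[C@@H:2]1[CH2:1][N:5]=[N:7][N:4]1Cc1ccccc1`, where the two groups sit on neighbouring ring atoms. In either product C1-C2 drops to a single bond, and so does N4-N7.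

What would one expect from the drawings alone? The forecaster reasoned that the ether oxygen, being out of conjugation, should leave the alkene close to a plain terminal alkene. It reasoned that the filled orbital of the alkene and the empty orbital of the azide should be the controlling pair. The forecaster thought the azide orbital would weigh on the free end N5, and it thought the alkene orbital would weigh on the unsubstituted carbon C1. That pairing should send N5 to C1 and N4 to C2. The forecaster also argued that the methoxymethyl group could support positive character at C2. Against this, the forecaster pictured the benzyl and methoxymethyl groups coming close together, and it thought that attractive contacts between them could offset part of that. The forecaster judged that the substituted carbon at substituted nitrogen path would have the lower barrier.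

For the energies, the level is ωB97M-V/def2-TZVP//B3LYP-D3(BJ)/def2-SVP in the gas phase and the energies are given in electronic energy, unless something else is named; a barrier is counted from the separated molecules. On the matter of the two barriers, the blind forecast that the substituted carbon at substituted nitrogen path would have the lower barrier does not hold: the barrier in electronic energy above the separated molecules at ωB97M-V/def2-TZVP//B3LYP-D3(BJ)/def2-SVP in the gas phase on the substituted carbon at substituted nitrogen path, 17.7 kcal/mol, and that on the substituted carbon at terminal nitrogen path, 17.9 kcal/mol, are about the same.

Now to the two saddle points themselves, where the reacting atoms form a ring of five atoms on each path. A word on definitions: the bond orders are of Wiberg's kind, in the IAO basis and the charges are IAO charges, at B3LYP-D3(BJ)/def2-SVP. According to the calculation, the transition state is early in both paths. For the two new bonds of one path, N4-C1 has made 34% of its change in bond order at the transition state of the substituted carbon at terminal nitrogen path, and N5-C2 has made 35% of its change in bond order. Turning to the other pairing, N4-C2 has made 31% of its change in bond order at the transition state of the substituted carbon at substituted nitrogen path, and N5-C1 has made 37% of its change in bond order.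

The charges come next. On the nitrogen side, the two paths are about the same in the charge on N4 and the charge on N5, all at the transition state. The alkene carbons are where the two pairings can be set side by side. One saddle point carries -0.25 e on C1 at the transition state of the substituted carbon at terminal nitrogen path and -0.15 e on C2. The other carries -0.30 e on C1 at the transition state of the substituted carbon at substituted nitrogen path and -0.09 e on C2.

What about the products? Computed for the two ring compounds, the reaction energy in electronic energy between the separate, relaxed molecules of the two sides at ωB97M-V/def2-TZVP//B3LYP-D3(BJ)/def2-SVP in the gas phase on the substituted carbon at substituted nitrogen path, -35.2 kcal/mol, and that on the substituted carbon at terminal nitrogen path, -34.2 kcal/mol, are about the same.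

A chemist will also ask what the geometry's own method says about the climb. There, the barrier in electronic energy above the separated molecules at B3LYP-D3(BJ)/def2-SVP in the gas phase on the substituted carbon at substituted nitrogen path, 10.2 kcal/mol, and that on the substituted carbon at terminal nitrogen path, 10.1 kcal/mol, are about the same.

That leaves the gap between the paths: the barrier in electronic energy above the separated molecules at ωB97M-V/def2-TZVP//B3LYP-D3(BJ)/def2-SVP in the gas phase of the substituted carbon at terminal nitrogen path and that of the substituted carbon at substituted nitrogen path lie 0.2 kcal/mol apart, which counts as about the same. As the computed verdict, the substituted carbon at substituted nitrogen path and the substituted carbon at terminal nitrogen path lie too close to name a winner.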